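Which bonds have to be made and broken in `CO[B:7](OC)[CH2:9][C:6]#[C:8]C(F)(F)F.C[CH:5]=[O:1]>>CO[B:7](OC)[O:1][C@@H:5](C)[C:8](C(F)(F)F)=[C:6]=[CH2:9]`, and what is each molecule on the two sides?

C8-C5 and B7-O1 have to be made, and C9-B7 has to be broken. As drawn, from left to right, this step is a propargylboration of an aldehyde, in which the far end of the triple bond takes the carbonyl carbon over a ring of six.

Start on the left with the boron compound, `CO[B:7]([CH2:9][C:6]#[C:8]C(F)(F)F)OC`, which is an open chain. B7 carries two methoxy groups and the methylene carbon C9. C9 is joined to C6, C6 and C8 share the triple bond, and C8 carries a trifluoromethyl group. The other molecule, `C[CH:5]=[O:1]`, is the aldehyde, with a methyl group and a hydrogen on the carbonyl carbon C5, which is doubly bonded to O1. Neither molecule holds a ring, and neither carries a formal charge.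

On the right stands one molecule, `[CH2:9]=[C:6]=[C:8]([C@H:5](C)[O:1][B:7](OC)OC)C(F)(F)F`. Its boron end is a borate: B7 carries three oxygen atoms, those of the two methoxy groups and O1. O1-C5 drops to a single bond. C5 now bears O1, C8, its methyl group and its hydrogen, and it is drawn as a stereocentre of one configuration. The carbon chain has become an allene. C8-C6, triple on the left, is drawn double on the right, and C6-C9 rises to a double bond. C8 bears C5 and the trifluoromethyl group at one end of the allene, C9 is a bare methylene end at the other, and C6 stands between them with no substituent.

Electronic energies in the gas phase are used throughout; the geometries come from B3LYP-D3(BJ)/def2-SVP and stay the same at both levels; by reaction energy is meant the difference between the separate, relaxed molecules of the two sides.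

This step's reaction energy reads -50.3 kcal/mol at B3LYP-D3(BJ)/def2-SVP and -46.5 kcal/mol at ωB97M-V/def2-TZVP, a shift of +3.8 kcal/mol.

Over 34 counted steps of this class, the median shift is +3.8 kcal/mol, with eight of ten between +2.9 kcal/mol and +4.7 kcal/mol; this step, one of those counted, lies inside that span.

With a further step of this class in hand, its reaction energy at B3LYP-D3(BJ)/def2-SVP plus 3.8 kcal/mol stands for the one at ωB97M-V/def2-TZVP, with a margin of 0.9 kcal/mol, as far as that span reaches from the median; the margin is on the shift between the two levels alone, not on how accurate either level is.

On this step -50.3 kcal/mol plus 3.8 kcal/mol gives -46.5 kcal/mol, which is the value computed at ωB97M-V/def2-TZVP to the tenth.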